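Look at the left side of this step, `C[C:8]1=[C:3](C(F)(F)F)[CH2:4][C:9](=[O:6])[CH2:7]1>>C[C:8]([C:3](C(F)(F)F)=[CH2:4])=[CH2:7].[C-:9]#[O+:6]`: C8 carries a methyl group, C3 carries a trifluoromethyl group, and a double bond joins the two. Each of those alkene carbons has one methylene neighbour in the ring: C4 stands next to C3, and C7 stands next to C8. Both methylene carbons are bonded to C9, the carbonyl carbon, and C9 holds O6 by a double bond. Count the ring and you get five atoms: C3, C4, C9, C7 and C8. So the reactant, `CC1=C(C(F)(F)F)CC(=O)C1`, is a five-membered cyclic ketone.

What has left by the right side of the arrow? The carbonyl carbon and its oxygen have gone as carbon monoxide, `[C-:9]#[O+:6]`, and the carbon skeleton that stays behind is an open chain, `[CH2:7]=[C:8](C)[C:3](=[CH2:4])C(F)(F)F`. C9 has therefore parted from both of its ring neighbours: C4-C9 breaks and C7-C9 breaks. One molecule goes in, and you get two out.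

Now do the bookkeeping on the four carbons of the chain, which runs C4, C3, C8, C7. C4-C3 rises to a double bond. C8-C7 rises to a double bond. C3-C8 drops to a single bond. You can see that C4 and C7 end as the two methylene ends of the diene, and that the methyl group stays on C8 and the trifluoromethyl group on C3. And the departing fragment? C9-O6 rises to a triple bond. How high is the saddle point that connects these two sides?

Energies are electronic, at B3LYP-D3(BJ)/def2-SVP; the barrier is counted from the minimum at the reactant end of the path; each number in a solvent rests on single points at the gas-phase geometries and is set against the gas phase; 0.5 kcal/mol or less counts as about the same. For this step the calculation finds a barrier of 55.1 kcal/mol in the gas phase. For acetonitrile, the conductor-like model raises the barrier by 2.5 kcal/mol; SMD raises it by 4.4 kcal/mol. For toluene, the conductor-like model raises the barrier by 1.4 kcal/mol; SMD raises it by 3.5 kcal/mol. In the conductor-like model the barrier comes out 1.1 kcal/mol higher in acetonitrile than in toluene. By charge is meant the IAO charge. The labelled atoms are the five ring atoms C3, C4, C7, C8 and C9 plus the carbonyl oxygen O6, and at them C4-C9 and C7-C9 break, C4-C3 and C8-C7 rise to double bonds, C3-C8 drops to a single bond, and C9-O6 rises to a triple bond. Signs aside, the labelled atoms bear 0.43 e less charge at the transition state than at the reactant end of the path. Of every 100 steps computed alike whose labelled atoms bear over 0.10 e less charge, signs aside, at the transition state, acetonitrile in the conductor-like model lowers the barrier in 31, leaves it about the same in 37 and raises it in 32: this step is one of the 32 with the higher barrier; in SMD acetonitrile raises this step's barrier.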